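Which bonds change in the step `C[C:8]#[N+:9][O-:4].CC(=O)/[CH:6]=[CH:5]/C(F)(F)F>>CC(=O)[C@@H:6]1[O:4][N:9]=[C:8](C)[C@H:5]1C(F)(F)F`, what barrier does it have in two kinds of calculation on one set of geometries, where does it stand among the steps of its class, and what is to be allowed for on a next such step?

As drawn, a methyl group sits on C8 of the nitrile oxide, and C8 is triply bonded to N9, which bears a formal positive charge and is joined to O4, which bears a formal negative charge. In the alkene, C5 and C6 are joined by a double bond drawn trans; C5 bears one hydrogen and a trifluoromethyl group, and C6 bears one hydrogen and an acetyl group, attached through its carbonyl carbon. As drawn, from left to right, this step is a 1,3-dipolar cycloaddition of a nitrile oxide to an alkene.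

The reacting atoms are C8, N9 and O4 of the nitrile oxide and C5 and C6 of the alkene. Two bonds form: C8-C5 joins the nitrile oxide carbon to the alkene carbon bearing the trifluoromethyl group, and O4-C6 joins the oxygen to the alkene carbon bearing the acetyl group. C5-C6 drops to a single bond. C8-N9, a triple bond as drawn, is a double bond in the product. No bond breaks in the step as drawn. At the saddle point the reacting atoms form a ring of five atoms, and the carbonyl of the acetyl group is s-cis to the reacting C5-C6 double bond. The product has a new five-membered ring that contains a carbon-nitrogen double bond, and the formal charges on N9 and O4 are gone. C8 keeps its methyl group, C5 its trifluoromethyl group and C6 its acetyl group, and C5 and C6 are now stereocentres, each with one hydrogen.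

Electronic energies in the gas phase, barriers from the separated molecules; both levels on geometries from B3LYP-D3(BJ)/def2-SVP. The barrier of this step: 2.2 kcal/mol at B3LYP-D3(BJ)/def2-SVP; 6.3 kcal/mol at B3LYP-D3(BJ)/def2-TZVP; the move, +4.1 kcal/mol. For that change the class's median is +2.9 kcal/mol over 1,453 steps computed alike; eight of ten lie between +2.1 kcal/mol and +4.0 kcal/mol; this step lies over the upper end of that span. In eight of ten or more of these steps the class's median, added to the barrier at B3LYP-D3(BJ)/def2-SVP, gave the barrier at B3LYP-D3(BJ)/def2-TZVP to within 1.1 kcal/mol: on a next step of the class computed alike allow for that much. On this step itself 2.2 kcal/mol with the median added gives 5.1 kcal/mol, 1.2 kcal/mol from the 6.3 kcal/mol at B3LYP-D3(BJ)/def2-TZVP: outside that allowance.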